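Reactant end of the path: two partners, each as drawn. The step: `C[N-:9][N+:4]#[C:8]c1ccccc1F.[CH2:7]=[O:3]>>C[N:9]1[N:4]=[C:8](c2ccccc2F)[O:3][CH2:7]1`. The step drawn here, read from left to right, is a 1,3-dipolar cycloaddition of a nitrile imine to a carbonyl group.

On the left, N9 carries the methyl group and the formal negative charge. N4 carries the formal positive charge and is triply bonded to C8. C8 carries the phenyl ring, with fluorine on the ring carbon next to the point of attachment. The other partner is a methylene end, C7, double-bonded to O3.

On the right stands a five-membered ring. Going round it: N9, N4, C8, O3, C7, then back to N9. Two bonds form, C8-O3 and N9-C7. So O3 ends up on the carbon that holds the phenyl ring, and C7 ends up on the nitrogen that holds the methyl group. As drawn, C8-N4 drops to a double bond and O3-C7 drops to a single bond. The methyl group stays on N9, and the fluorinated ring stays on C8. N4 carries no formal charge in the ring as drawn, and neither does N9. That much comes from the drawing alone; energies and distances along the way have to come from the calculation.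

Convention for these notes: the setting, unless another is named: electronic energy, B3LYP-D3(BJ)/def2-SVP, the gas phase, with a barrier measured from the complex of the two partners. For the bonds, charges are IAO charges and bond orders are Wiberg bond orders in the IAO basis. The path runs in one stage.

Now the atoms to watch are C8, O3, N9 and C7: once 26% of the stretch of the path in which the bonds change lies behind, the electronic energy at B3LYP-D3(BJ)/def2-SVP in the gas phase has come to 4.0 kcal/mol above the complex of the two partners; C8-O3 measures 2.43 Å (bond order 0.08), N9-C7 measures 2.27 Å (0.22).

Where does the transition state lie? 44% of the stretch of the path in which the bonds change lies before the transition state.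

How far have the two forming bonds come there? The two forming bonds have made 26% of their change in bond order at the transition state, on average: by that measure (under 40% early, over 60% late) it is early; where it lies on the way, in per cent of the stretch, is another measure.

How high is it? Computed, the path has a barrier of 5.4 kcal/mol above the complex of the two partners, in electronic energy at B3LYP-D3(BJ)/def2-SVP in the gas phase. Beside it stands a barrier of 4.8 kcal/mol above the complex of the two partners, in electronic energy at ωB97M-V/def2-TZVP//B3LYP-D3(BJ)/def2-SVP in the gas phase.

Back to C8-O3 and N9-C7 on the other side of the transition state: once 76% of the stretch of the path in which the bonds change lies behind, the electronic energy at B3LYP-D3(BJ)/def2-SVP in the gas phase has come to 10.6 kcal/mol below the complex of the two partners; C8-O3 measures 1.83 Å (bond order 0.63), N9-C7 measures 1.70 Å (0.78).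

From the point at 76% of that stretch the energy has 37.5 kcal/mol yet to fall to the minimum at the product end of the path. The calculation gives a reaction energy that comes to -48.1 kcal/mol between the minima at the two ends of the path, in electronic energy at B3LYP-D3(BJ)/def2-SVP in the gas phase. For steps of this kind the more reliable ωB97M-V/def2-TZVP puts the reaction energy about 8 kcal/mol lower than B3LYP-D3(BJ)/def2-SVP does, which would make it about -56 kcal/mol for this step.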